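Let us put the reactant on the board and read what is drawn: `O=[C:9]1[CH2:4]/[C:1](=C\c2ncco2)[O:6]1`. We have a four-membered ring made of C9, C4, C1 and O6. C9 carries a carbonyl oxygen outside the ring, C4 is a methylene group, and C1 carries an exocyclic double bond to a carbon that bears the oxazole ring. O6 joins C1 and C9.

On the product side we draw two fragments, `O=[C:9]=[CH2:4]` and `C(c1ncco1)=[C:1]=[O:6]`. The ring comes apart across two opposite edges: C4-C1 breaks and C9-O6 breaks. The other two edges stay and end up inside the fragments. C4-C9 rises to a double bond, and O6-C1 rises to a double bond, so each fragment holds a carbon with two double bonds.

That leaves us with questions for the path. Do the two ring bonds go together, or one after the other? Where does the transition state lie? How high is the climb?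

We fix our conventions. For the energies, energies are given in electronic energy at B3LYP-D3(BJ)/def2-SVP in the gas phase, unless something else is named, and a barrier is counted from the minimum at the reactant end of the path. For the bonds, by bond order is meant the Wiberg bond order in the IAO basis, by charge the IAO charge.

Now we walk from the reactant end. At our first stop we look at the two breaking edges side by side, the carbon-oxygen edge at the lactone carbonyl and the carbon-carbon edge at the methylene group. In the calculation, 24% into the stretch of the path in which the bonds change, the electronic energy at B3LYP-D3(BJ)/def2-SVP in the gas phase stands at 29.8 kcal/mol above the minimum at the reactant end of the path; C4-C1 is 1.52 Å long (bond order 0.94), C9-O6 is 1.92 Å long (0.49).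

Which of the two is the one that moves? As for the sequence, along the path C9-O6 changes before C4-C1.

Next we ask where the top of the path sits. On the same scale, the transition state lies at 44% of the stretch of the path in which the bonds change.

How high is that top? The path itself shows a barrier in electronic energy above the minimum at the reactant end of the path at B3LYP-D3(BJ)/def2-SVP in the gas phase that comes to 38.4 kcal/mol. A single-point energy on the same geometries yields a barrier in electronic energy above the minimum at the reactant end of the path at ωB97M-V/def2-TZVP//B3LYP-D3(BJ)/def2-SVP in the gas phase that comes to 40.6 kcal/mol.

Beyond the top, we keep our eyes on the methylene carbon C4 and its link to C1, and on how distant O6 now stands from C9. We go right to the end of the stretch, where the two fragments are what we drew on the product side. Computed there, 100% into the stretch of the path in which the bonds change, the electronic energy at B3LYP-D3(BJ)/def2-SVP in the gas phase stands at 29.7 kcal/mol above the minimum at the reactant end of the path; C4-C1 is 2.59 Å long (bond order 0.09), C9-O6 is 3.01 Å long (0.01).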